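Bonds to make and break, from `COc1ccc([C:5]#[N+:6][CH2-:8])cc1.FC(F)C[C:7]#[CH:4]>>COc1ccc([C:5]2=[N:6][CH2:8][CH:4]=[C:7]2CC(F)F)cc1`: C5-C7 and C8-C4 are new, and nothing breaks outright. The step drawn here, read from left to right, is a 1,3-dipolar cycloaddition of a nitrile ylide to an alkyne.

Left side, the ylide. C5 carries an aryl ring with a methoxy group para to C5, and C5 is triple-bonded to N6. N6 is singly bonded to C8, a carbon with two hydrogens. As drawn, the formal plus charge sits on N6 and the formal minus charge on C8.

Left side, the alkyne. C4 is the terminal carbon, with one hydrogen, and it is triple-bonded to C7. C7 carries a difluoroethyl arm: a methylene carbon, then a carbon with two fluorines and one hydrogen.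

Right side, one molecule. Its ring runs C5, N6, C8, C4, C7 and back to C5. The aryl ring stands on C5, and the difluoroethyl arm stands on the neighbouring C7. C7-C4 is drawn as a double bond here, with the one hydrogen on C4. C5 and N6, triple-bonded in the ylide, now share a double bond. C8 is a ring methylene between N6 and C4.

The ring has five members, one of them nitrogen, and the product carries no formal charge.

Reaction energies are differences between the separate, relaxed molecules of the two sides; only the level of the energy changes: the geometries are those of B3LYP-D3(BJ)/def2-SVP; electronic energies in the gas phase are used throughout. From B3LYP/def2-SVP to B3LYP-D3(BJ)/def2-SVP this step's reaction energy goes from -84.1 kcal/mol to -91.8 kcal/mol: a shift of -7.7 kcal/mol. For this class (296 counted steps), the median shift is -7.3 kcal/mol, with eight of ten between -9.4 kcal/mol and -5.8 kcal/mol; this step, one of those counted, lies inside that span. Given a further step of the class, take 7.3 kcal/mol off the value at B3LYP/def2-SVP, and the result estimates its reaction energy at B3LYP-D3(BJ)/def2-SVP, give or take 2.1 kcal/mol (how far the span above reaches from its median); it is the shift's spread that the margin measures: how near either level comes to the true value is another matter. On this step: -84.1 kcal/mol less 7.3 kcal/mol gives -91.4 kcal/mol; at B3LYP-D3(BJ)/def2-SVP the calculation gives -91.8 kcal/mol; 0.4 kcal/mol apart, inside the margin.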